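I start with what is drawn. The reactant is `C/[CH:4]=[C:1](/C)[C:9](=O)[O:7]N`. C4 carries a methyl group and one hydrogen, and it is double-bonded to C1. C1 carries a second methyl group and the acyl carbon C9. C9 has its carbonyl oxygen and O7, and O7 bears the amino group. The product is `C[CH:4]([O:7]N)[C:1](C)=[C:9]=O`. There O7 sits on C4, still with its nitrogen, and C9 is the middle carbon of a cumulated unit.

Which bonds must change? C4-O7 forms. C9-O7 breaks. C1-C4 drops to a single bond. C9-C1 rises to a double bond. The reacting atoms C4, C1, C9 and O7 make a ring of four atoms at the transition state.

What would one expect from the structures alone? The forecaster reasoned that an oxygen hopping across three carbons through a four-membered arrangement should go in a single event. It reasoned that the overlap in such a ring would be poor. The forecaster thought that a conjugated acyl group would be traded for a costlier cumulated unit, so that the product should lie above the reactant. The forecaster inferred that the transition state would then look like the product. The forecaster judged the aminooxy group a fair leaving fragment, so it expected the old bond to O7 to stretch while the new one would still be weakly made. The forecaster concluded that the poor ring, the lost conjugation and the cumulated product should make the step expensive.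

Now I walk the path. I need conventions. For the energies, energies are given in electronic energy at B3LYP-D3(BJ)/def2-SVP in the gas phase, unless something else is named, and a barrier is counted from the minimum at the reactant end of the path. For the bonds, the bond orders are of Wiberg's kind, in the IAO basis.

Where is the top of the path? The calculation places it so that the transition state lies at 46% of the stretch of the path in which the bonds change. I look at O7 there, held between its two carbons: 46% into the stretch of the path in which the bonds change, the electronic energy at B3LYP-D3(BJ)/def2-SVP in the gas phase stands at 57.1 kcal/mol above the minimum at the reactant end of the path; C4-O7 is 1.87 Å long (bond order 0.48), C9-O7 is 1.63 Å long (0.62). On the position: the blind forecast that the transition state would be late does not hold: judged by how far the bond changes have come, the transition state is central.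

How high is that? The calculation gives a barrier of 57.1 kcal/mol in electronic energy above the minimum at the reactant end of the path at B3LYP-D3(BJ)/def2-SVP in the gas phase. A single-point refinement on the same geometry gives a barrier of 59.1 kcal/mol in electronic energy above the minimum at the reactant end of the path at ωB97M-V/def2-TZVP//B3LYP-D3(BJ)/def2-SVP in the gas phase. On the height: the blind forecast of 45.0 kcal/mol for the barrier in electronic energy above the minimum at the reactant end of the path at B3LYP-D3(BJ)/def2-SVP in the gas phase came out 12.1 kcal/mol too low.

Next, the timing of the two bonds to O7. According to the calculation, C4-O7 reaches half of its change at 46% of the stretch of the path in which the bonds change, and C9-O7 reaches half of its change at 52% of that stretch. On the sequence: the blind forecast that C9-O7 would change before C4-O7 along the path is one that the numbers lean against: they put C4-O7 ahead, though not by enough on every measure for a firm call.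

Do the changes come in a single sweep or with a pause? On the shape of the path: the forecast that the path would run in one stage holds: along the path the bonds change in one stage.

Now I go to the product end and check where O7 has settled and what the energy is there. In the calculation, 100% into the stretch of the path in which the bonds change, the electronic energy at B3LYP-D3(BJ)/def2-SVP in the gas phase stands at 34.9 kcal/mol above the minimum at the reactant end of the path; C4-O7 is 1.46 Å long (bond order 0.90), C9-O7 is 2.20 Å long (0.08).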